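`COC(=O)[C:7]1=[C:2](c2ccco2)[CH2:5][C:4](=[O:8])[CH2:1]1`

The forecaster thought of C4 first. It is the carbonyl carbon of a five-membered ring, and two single bonds tie it in. The drawing to test that thought against is `COC(=O)[C:7]1=[C:2](c2ccco2)[CH2:5][C:4](=[O:8])[CH2:1]1>>COC(=O)[C:7]([C:2](c1ccco1)=[CH2:5])=[CH2:1].[C-:4]#[O+:8]`. As drawn, from left to right, this step is a cheletropic loss of carbon monoxide from a cyclic ketone to a diene.

What can be read off before any calculation? The ring holds C7, C2, C5, C4 and C1, with the ester group on C7 and the furan ring on C2. C5-C4 and C1-C4 break, and C4 leaves with O8 as carbon monoxide. C5-C2 and C7-C1 each rise to a double bond and C4-O8 rises to a triple bond, while C2-C7 drops to a single bond.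

What would such a change cost? The forecaster reasoned that two strong carbon-carbon bonds would have to stretch while the new pi system was only partly developed. It thought the ester and the furyl ring would help a little by conjugating with the forming diene. The forecaster expected a barrier somewhat below that of an unsubstituted ring.

Would the two breaking bonds stretch alike? The forecaster judged the ester to be the better acceptor, and it reasoned that this group should draw electron density toward itself. The forecaster expected C1-C4, the bond nearer the ester, to run ahead of C5-C4 and to be the longer of the two at the saddle point.

Where on the path would that saddle point lie? The forecaster pictured both bonds stretched there, and it judged the whole reaction to be mildly endothermic. It concluded that the transition state should be central.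

A sceptic starts with what can be checked most directly, the distances. Where do the two bonds begin? The calculation has C5-C4 measuring 1.53 Å at the reactant end of the path, beside C1-C4 measuring 1.53 Å. And how far has C4 moved from its neighbours at the saddle point? The optimised structure has C5-C4 measuring 2.15 Å at the transition state. The forecast of 2.10 Å for C5-C4 came out 0.05 Å too short, which counts as a hit. What of the bond on the ester side? Here the saddle point has C1-C4 measuring 2.14 Å. The forecast of 2.32 Å for C1-C4 came out 0.18 Å too long. C5-C4 at the transition state, 2.15 Å, and C1-C4, 2.14 Å, are about the same.

A distance by itself leaves open how much of a bond remains, so the electron count has to be asked for as well. Bond orders are Wiberg bond orders in the IAO basis and charges are IAO charges, at B3LYP-D3(BJ)/def2-SVP. The saddle point keeps a bond order of 0.38 for C5-C4 at the transition state, along with a bond order of 0.39 for C1-C4. What has happened in the carbon chain that becomes the diene? There the calculation has a bond order of 1.40 for C5-C2, a bond order of 1.41 for C7-C1 and a bond order of 1.30 for C2-C7. The departing carbonyl group shows a bond order of 2.28 for C4-O8.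

How far has the step come at this point? The two breaking bonds have made 60% of their change in bond order on average. The blind forecast that the transition state would be central holds: the saddle point is central. Does one breaking bond run in front of the other? C5-C4 and C1-C4 are about equally far along at the transition state, with a synchronicity of 1.00 at the transition state. Along the path C5-C4 and C1-C4 change together, and the path has a single stage.

What happens to the charge on the carbon that leaves? The path starts from C4 with a charge of 0.39 e at the reactant end of the path and reaches C4 with a charge of 0.22 e at the transition state. The methylene carbons need the same check. One starts as C5 with a charge of -0.30 e at the reactant end of the path and appears as C5 with a charge of -0.27 e at the transition state. The other starts as C1 with a charge of -0.30 e at the reactant end of the path and appears as C1 with a charge of -0.24 e at the transition state.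

That leaves the energy. Unless something else is named, an energy here is an electronic energy at ωB97M-V/def2-TZVP on geometries from B3LYP-D3(BJ)/def2-SVP in the gas phase, and a barrier is counted from the minimum at the reactant end of the path. What does the whole change cost between its two ends? The calculation assigns it a 23.7 kcal/mol reaction energy in electronic energy between the minima at the two ends of the path at ωB97M-V/def2-TZVP//B3LYP-D3(BJ)/def2-SVP in the gas phase.

Do continuum surroundings move the height of the pass? Going from the gas phase to a conductor-like polarizable continuum model of acetonitrile at B3LYP-D3(BJ)/def2-SVP, in electronic energy, moves the barrier, counted from the reactant at its lowest located minimum, by 0.4 kcal/mol, which counts as about the same. Next to it, going from the gas phase to the SMD (solvation model based on density) continuum model of acetonitrile at B3LYP-D3(BJ)/def2-SVP, in electronic energy, raises the barrier, counted from the reactant at its lowest located minimum, by 2.2 kcal/mol. The other solvent gets the same two tests. Going from the gas phase to a conductor-like polarizable continuum model of toluene at B3LYP-D3(BJ)/def2-SVP, in electronic energy, moves the barrier, counted from the reactant at its lowest located minimum, by 0.3 kcal/mol, which counts as about the same. Beside that, going from the gas phase to the SMD (solvation model based on density) continuum model of toluene at B3LYP-D3(BJ)/def2-SVP, in electronic energy, raises the barrier, counted from the reactant at its lowest located minimum, by 2.3 kcal/mol.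

The last question is the height itself, method by method. Keeping the structures of the saddle point and of the minima on both sides as B3LYP-D3(BJ)/def2-SVP gave them, the barrier in electronic energy above the minimum at the reactant end of the path in the gas phase is 54.6 kcal/mol at B3LYP-D3(BJ)/def2-SVP, 51.1 kcal/mol at B3LYP-D3(BJ)/def2-TZVP, 54.7 kcal/mol at M06-2X/6-31G(d), 53.3 kcal/mol at M06-2X/def2-TZVP and 55.3 kcal/mol at ωB97M-V/def2-TZVP. The blind forecast of 46.0 kcal/mol for the barrier in electronic energy above the minimum at the reactant end of the path at ωB97M-V/def2-TZVP//B3LYP-D3(BJ)/def2-SVP in the gas phase came out 9.3 kcal/mol too low.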